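The bonds to be broken in `C=CC(=O)[C@@H]1C[C@H:5]2[N:9]=[N:4][C@@H:8]1[CH:6]=[N:7]2>>C=CC(=O)[C@@H]1C[CH:5]=[N:7][CH:6]=[CH:8]1.[N:4]#[N:9]` are C8-N4 and N9-C5, and every bond to be made lies between atoms already joined. The step drawn here, read from left to right, is a retro-Diels-Alder loss of dinitrogen from the bicyclic adduct of an azine and an alkene. The reactant `C=CC(=O)[C@@H]1C[C@@H:5]2[N:7]=[CH:6][C@H:8]1[N:4]=[N:9]2` has C5 and C8 as its bridgeheads. C5 bears N9, N7, a methylene carbon and one hydrogen; C8 bears N4, C6, a ring methine carbon and one hydrogen. Three bridges of two atoms link these bridgeheads: N9 double-bonded to N4, N7 double-bonded to C6, and the methylene carbon joined to the methine carbon. The methine carbon carries a ketone carbonyl with a vinyl group on its far side. The N4-N9 unit leaves as dinitrogen `N#N`, with a triple bond between its two atoms. What remains is `C=CC(=O)[C@H]1[CH:8]=[CH:6][N:7]=[CH:5]C1`, a six-membered ring with one nitrogen, in which C5-N7 rises to a double bond, N7-C6 drops to a single bond and C8-C6 rises to a double bond. Electronic energies in the gas phase, barriers from the reactant at its lowest located minimum; both levels on geometries from B3LYP-D3(BJ)/def2-SVP. From M06-2X/def2-TZVP to ωB97M-V/def2-TZVP this step's barrier goes from 10.3 kcal/mol to 11.6 kcal/mol: by +1.3 kcal/mol. That move has a median of +1.3 kcal/mol in its class (376 steps computed alike) and runs from +1.2 kcal/mol to +1.5 kcal/mol in eight of ten: this step lies inside that span. What carries over to a next step computed alike is the barrier at M06-2X/def2-TZVP plus the class's median, with an allowance of 0.2 kcal/mol, as an estimate of the barrier at ωB97M-V/def2-TZVP: eight of ten or more of the counted steps lay inside. Two distances for this step: 1.3 kcal/mol between its barriers at M06-2X/def2-TZVP and at ωB97M-V/def2-TZVP as they stand, 0.0 kcal/mol once the median is added (11.6 kcal/mol): the latter is within the allowance. The 376 steps counted include this step.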